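Between the two sides of `FC(F)[C:6]1=[CH:8][CH2:11][CH:4]=[CH:10][CH2:7]1>>FC(F)[c:6]1[cH:8][cH:11][cH:4][cH:10][cH:7]1.[H][H]`, one bond has to be made, H11-H7, and two have to be broken, H11-C11 and C7-H7. The step drawn here, read from left to right, is a loss of dihydrogen from a cyclohexa-1,4-diene to an arene. The six-membered ring of the reactant runs through C6, C8, C11, C4, C10 and C7, with double bonds drawn at C8-C6 and C10-C4. C11 and C7 are the two methylene carbons of the ring, and each gives up one of its hydrogens, H11 from C11 and H7 from C7. C6 carries the difluoromethyl group, while C8, C4 and C10 each bear one hydrogen. The products are dihydrogen and difluoromethylbenzene, in which the six ring carbons form a benzene ring and C11 and C7 each bear one hydrogen. Counted from the reactant at its lowest located minimum: electronic energies, gas phase, geometries from B3LYP-D3(BJ)/def2-SVP throughout. The barrier of this step: 48.1 kcal/mol at B3LYP-D3(BJ)/def2-SVP; 48.2 kcal/mol at B3LYP-D3(BJ)/def2-TZVP; the move, +0.1 kcal/mol. Of its class 100 steps are computed alike: for them that move has a median of +0.4 kcal/mol, and eight of ten lie between +0.2 kcal/mol and +0.6 kcal/mol: this step lies under the lower end of that span. The barrier at B3LYP-D3(BJ)/def2-TZVP of a next step computed alike is estimated by its barrier at B3LYP-D3(BJ)/def2-SVP with the class's median added, give or take 0.2 kcal/mol: the sum lay that near in eight of ten or more of the steps counted. This step itself: 48.1 kcal/mol at B3LYP-D3(BJ)/def2-SVP against 48.2 kcal/mol at B3LYP-D3(BJ)/def2-TZVP, 0.1 kcal/mol apart; with the median added 48.5 kcal/mol, 0.3 kcal/mol apart: outside the allowance; here the barrier at B3LYP-D3(BJ)/def2-SVP taken as it is lies nearer than the sum. This step belongs to the 100 steps counted.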